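`COC(=O)[C@@:1]12C[C@@H](OC(C)=O)[C@@H:8]([CH:5]=[CH:9]1)[O:6][C:2]2=O`

C1 carries the methyl ester group and is bonded to C2, C9 and a ring methylene. C8 carries the ring oxygen O6 and stands next to the carbon that bears the acetoxy group. C1 and C8 are the bridgeheads of a bicyclic skeleton with three two-atom bridges: C2 with O6, C9 with C5, and the ring methylene with the acetoxy-bearing carbon. C2 is the lactone carbonyl carbon, and C5 and C9 are the two alkene carbons. The step as drawn is `COC(=O)[C@@:1]12C[C@@H](OC(C)=O)[C@@H:8]([CH:5]=[CH:9]1)[O:6][C:2]2=O>>COC(=O)[C:1]1=[CH:9][CH:5]=[CH:8][C@H](OC(C)=O)C1.O=[C:2]=[O:6]`. The step drawn here, read from left to right, is a retro-Diels-Alder loss of carbon dioxide from the bicyclic adduct of a 2-pyrone and an alkene.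

The two bonds that break are C1-C2 and C8-O6. C1-C9 and C5-C8 each rise to a double bond, and C9-C5 drops to a single bond. O6-C2 rises to a double bond in the carbon dioxide that departs.

The forecaster reasoned that the path should have one transition state, with both bonds stretching simultaneously but unequally. The forecaster judged C1-C2 to be the stiffer bond. It expected C8-O6 to run ahead, since its cleavage would build up allylic character at C8 that the neighbouring alkene could absorb. For a downhill fragmentation of this kind, the transition state was expected to lie centrally. The forecaster thought the weakened lactone and the conjugation gained should help the two bonds break in concert.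

What follows is electronic energy at B3LYP-D3(BJ)/def2-SVP in the gas phase wherever nothing else is named, with each barrier counted from the minimum at the reactant end of the path. Bond orders are Wiberg bond orders in the IAO basis and charges are IAO charges. The path is followed here at C1-C2 and C8-O6. 24% into the stretch of the path in which the bonds change, the electronic energy at B3LYP-D3(BJ)/def2-SVP in the gas phase stands at 20.3 kcal/mol above the minimum at the reactant end of the path; C1-C2 is 1.62 Å long (bond order 0.82), C8-O6 is 1.86 Å long (0.64).

Where does the transition state lie? The transition state comes at 50% of the stretch of the path in which the bonds change. The blind forecast that the transition state would be central holds: the two breaking bonds have made 54% of their change in bond order at the transition state, on average: by that measure (under 40% early, over 60% late) it is central; where it lies on the way, in per cent of the stretch, is another measure.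

Do C1-C2 and C8-O6 change together or one after the other? The blind forecast that C8-O6 would change before C1-C2 along the path holds: along the path C1-C2 lags behind C8-O6. C8-O6 is half changed at 39% of the stretch of the path in which the bonds change, and C1-C2 is half changed at 55% of that stretch. The blind forecast that the path would run in one stage holds: the path has a single stage.

How high is the barrier? The calculation gives a barrier in electronic energy above the minimum at the reactant end of the path at ωB97M-V/def2-TZVP//B3LYP-D3(BJ)/def2-SVP in the gas phase that comes to 36.4 kcal/mol. Beside it stands a barrier in electronic energy above the minimum at the reactant end of the path at B3LYP-D3(BJ)/def2-SVP in the gas phase that comes to 29.3 kcal/mol. The blind forecast of 29.0 kcal/mol for the barrier in electronic energy above the minimum at the reactant end of the path at B3LYP-D3(BJ)/def2-SVP in the gas phase lies 0.3 kcal/mol under the calculated value and counts as a hit.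

Look again at C1-C2 and C8-O6. 97% into the stretch of the path in which the bonds change, the electronic energy at B3LYP-D3(BJ)/def2-SVP in the gas phase stands at 8.0 kcal/mol above the minimum at the reactant end of the path; C1-C2 is 2.40 Å long (bond order 0.07), C8-O6 is 2.39 Å long (0.03). At 97% of that stretch the path is not yet at its end: the energy there lies 22.3 kcal/mol above the minimum at the product end of the path. The step comes with a -14.3 kcal/mol reaction energy in electronic energy between the minima at the two ends of the path at B3LYP-D3(BJ)/def2-SVP in the gas phase.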